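`N#Cc1cccc([CH2:8][OH:1])c1.C1CC1[CH:9]=[O:4]`

On one side stands a hydroxymethyl group: C8 carries O1 with its hydrogen H1, carries H8 as well, and is joined to a benzene ring with a cyano group in the meta position. On the other side stands an aldehyde: C9 is double-bonded to O4 and joined to a three-membered carbon ring. The whole step reads `N#Cc1cccc([CH2:8][OH:1])c1.C1CC1[CH:9]=[O:4]>>N#Cc1cccc([CH:8]=[O:1])c1.C1CC1[CH2:9][OH:4]`.

Which bonds must change to get from the left side to the right? H8 moves from C8 to C9, and H1 moves from O1 to O4. So H8-C8 and O1-H1 break, while H8-C9 and H1-O4 form. Two bonds break and two form. C8-O1 rises to a double bond, and C9-O4 drops to a single bond. The step drawn here, read from left to right, is an uncatalysed transfer of two hydrogens from an alcohol to a carbonyl group.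

Two questions are open. How high is the saddle point between the two sides? And is the answer a single number, or does it depend on the kind of energy quoted for that same saddle point?

Unless something else is named, barriers are counted from the separated molecules and given in electronic energy, in the gas phase, at ωB97M-V/def2-TZVP//B3LYP-D3(BJ)/def2-SVP. For the bare electronic energy, the calculation finds a 28.2 kcal/mol barrier at ωB97M-V/def2-TZVP//B3LYP-D3(BJ)/def2-SVP in the gas phase, in electronic energy, above the separated molecules.

What happens when zero-point energy enters? The same saddle point then carries a 25.1 kcal/mol barrier at ωB97M-V/def2-TZVP//B3LYP-D3(BJ)/def2-SVP in the gas phase, in electronic energy with zero-point energy, above the separated molecules. Going from electronic energy to electronic energy with zero-point energy at B3LYP-D3(BJ)/def2-SVP in the gas phase lowers the barrier, counted from the separated molecules, by 3.1 kcal/mol.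

And enthalpy? Here the step has a 24.4 kcal/mol barrier at ωB97M-V/def2-TZVP//B3LYP-D3(BJ)/def2-SVP in the gas phase, in enthalpy, above the separated molecules. Going from electronic energy to enthalpy at B3LYP-D3(BJ)/def2-SVP in the gas phase lowers the barrier, counted from the separated molecules, by 3.8 kcal/mol.

What does free energy make of this saddle point? The step now has a 37.4 kcal/mol barrier at ωB97M-V/def2-TZVP//B3LYP-D3(BJ)/def2-SVP in the gas phase, in free energy (harmonic, 1 atm), above the separated molecules. Going from electronic energy to free energy (harmonic, 1 atm) at B3LYP-D3(BJ)/def2-SVP in the gas phase raises the barrier, counted from the separated molecules, by 9.2 kcal/mol.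

Does the treatment of the low modes touch that figure? Handled after Grimme, they give a 38.8 kcal/mol barrier at ωB97M-V/def2-TZVP//B3LYP-D3(BJ)/def2-SVP in the gas phase, in free energy (low modes after Grimme, 1 atm), above the separated molecules.

One choice remains, the standard state. The standard state of a free energy for dissolved molecules is the reference concentration at which each species is taken to stand. The harmonic treatment at the molar standard state yields a 35.5 kcal/mol barrier at ωB97M-V/def2-TZVP//B3LYP-D3(BJ)/def2-SVP in the gas phase, in free energy (harmonic, 1 M), above the separated molecules. With the low modes after Grimme, the same standard state yields a 36.9 kcal/mol barrier at ωB97M-V/def2-TZVP//B3LYP-D3(BJ)/def2-SVP in the gas phase, in free energy (low modes after Grimme, 1 M), above the separated molecules.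

Where does the step lead? The path shows a reaction energy of 3.5 kcal/mol at B3LYP-D3(BJ)/def2-SVP in the gas phase, in electronic energy, between the minima at the two ends of the path. It also shows a reaction energy of 5.7 kcal/mol at ωB97M-V/def2-TZVP//B3LYP-D3(BJ)/def2-SVP in the gas phase, in electronic energy, between the minima at the two ends of the path.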